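Read from the left, `C/[CH:2]=[CH:9]/[CH:6]=[CH:3]/CO.FC[CH:8]=[O:1]>>C[C@H:2]1[CH:9]=[CH:6][C@@H:3](CO)[O:1][C@H:8]1CF` puts a methyl group on C2 and a hydroxymethyl group on C3, the two ends of the diene, while the aldehyde carbon C8 carries a fluoromethyl group next to its carbonyl oxygen O1. The step drawn here, read from left to right, is a hetero-Diels-Alder reaction of a diene with a heterodienophile. C2 is joined to C8 and C3 to O1 in the product, so C2-C8 and C3-O1 are the two new bonds, and a six-membered ring closes through C2, C9, C6, C3, O1 and C8. In that ring C9-C6 rises to a double bond, while C2-C9, C6-C3 and C8-O1 each drop to a single bond.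

The saddle point and the minima on both sides were optimised at B3LYP-D3(BJ)/def2-SVP, and at the saddle point the reacting atoms form a ring of six atoms, in an endo arrangement. Every other level here is a single point on those geometries. How high does the saddle point stand, and how far does its number differ from one level to the next? Unless something else is named, barriers are counted from the separated molecules and given in electronic energy, in the gas phase, at B3LYP-D3(BJ)/def2-SVP. The level of the geometries gives an 11.3 kcal/mol barrier above the separated molecules, in electronic energy at B3LYP-D3(BJ)/def2-SVP in the gas phase. For the whole step, the calculation returns a reaction energy that comes to -30.5 kcal/mol between the separate, relaxed molecules of the two sides, in electronic energy at B3LYP-D3(BJ)/def2-SVP in the gas phase.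

The basis set comes next. The single point with the same functional and another basis set yields a 17.1 kcal/mol barrier above the separated molecules, in electronic energy at B3LYP-D3(BJ)/def2-TZVP//B3LYP-D3(BJ)/def2-SVP in the gas phase. What is the shift? From B3LYP-D3(BJ)/def2-SVP to B3LYP-D3(BJ)/def2-TZVP//B3LYP-D3(BJ)/def2-SVP the barrier, counted from the separated molecules, rises by 5.8 kcal/mol; both barriers are in electronic energy in the gas phase. The two sides of the step now stand at a reaction energy that comes to -22.0 kcal/mol between the separate, relaxed molecules of the two sides, in electronic energy at B3LYP-D3(BJ)/def2-TZVP//B3LYP-D3(BJ)/def2-SVP in the gas phase.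

One functional after another then takes the place of the first, all on that basis set. The second functional yields a 14.3 kcal/mol barrier above the separated molecules, in electronic energy at PBE0-D3(BJ)/def2-TZVP//B3LYP-D3(BJ)/def2-SVP in the gas phase. Its shift reads as a clause of its own: from B3LYP-D3(BJ)/def2-SVP to PBE0-D3(BJ)/def2-TZVP//B3LYP-D3(BJ)/def2-SVP the barrier, counted from the separated molecules, rises by 3.0 kcal/mol; both barriers are in electronic energy in the gas phase. For the whole step, this single point returns a reaction energy that comes to -31.5 kcal/mol between the separate, relaxed molecules of the two sides, in electronic energy at PBE0-D3(BJ)/def2-TZVP//B3LYP-D3(BJ)/def2-SVP in the gas phase.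

The third functional brings an 18.1 kcal/mol barrier above the separated molecules, in electronic energy at ωB97M-V/def2-TZVP//B3LYP-D3(BJ)/def2-SVP in the gas phase. And its shift? From B3LYP-D3(BJ)/def2-SVP to ωB97M-V/def2-TZVP//B3LYP-D3(BJ)/def2-SVP the barrier, counted from the separated molecules, rises by 6.8 kcal/mol; both barriers are in electronic energy in the gas phase. The same single point assigns the step a reaction energy that comes to -31.1 kcal/mol between the separate, relaxed molecules of the two sides, in electronic energy at ωB97M-V/def2-TZVP//B3LYP-D3(BJ)/def2-SVP in the gas phase.

The fourth functional brings a 20.2 kcal/mol barrier above the separated molecules, in electronic energy at ωB97X-D/def2-TZVP//B3LYP-D3(BJ)/def2-SVP in the gas phase. What is its shift? From B3LYP-D3(BJ)/def2-SVP to ωB97X-D/def2-TZVP//B3LYP-D3(BJ)/def2-SVP the barrier, counted from the separated molecules, rises by 8.9 kcal/mol; both barriers are in electronic energy in the gas phase. The step here carries a reaction energy that comes to -28.4 kcal/mol between the separate, relaxed molecules of the two sides, in electronic energy at ωB97X-D/def2-TZVP//B3LYP-D3(BJ)/def2-SVP in the gas phase.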